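Question: in the reaction `C[S@:4](=[O:6])[CH2:3][CH2:1]c1ccc(OC(F)(F)F)cc1>>C[S:4][OH:6].FC(F)(F)Oc1ccc([CH:1]=[CH2:3])cc1`, which bonds change between which atoms, how far is the barrier of this step corrected, and what margin belongs to a further reaction of its class?

The step drawn here, read from left to right, is a sulfoxide syn elimination.

Sulfur S4 in the reactant `C[S@:4](=[O:6])[CH2:3][CH2:1]c1ccc(OC(F)(F)F)cc1` carries a methyl group, the doubly bonded oxygen O6 and the methylene carbon C3, and it is drawn with a defined configuration. Next to it, C3 bears two hydrogens and links S4 to C1. C1 is the second methylene carbon of the chain: it bears H1, one further hydrogen and a benzene ring. That ring carries a trifluoromethoxy group at the position para to the chain, and this group lies outside the set of reacting atoms. Along the chain, O6 is bonded to S4, S4 to C3, C3 to C1 and C1 to H1. All of these atoms belong to one molecule, and no second reactant is drawn.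

Two bonds break and one forms. H1-C1 breaks, and the hydrogen H1 passes to the oxygen. C3-S4 breaks, which separates the sulfur fragment from the carbon chain. H1-O6 forms, C1-C3 rises to a double bond, and S4-O6 drops to a single bond.

One molecule gives two. In `C[S:4][OH:6]`, sulfur keeps its methyl group and O6, and O6 now bears the former H1. In `FC(F)(F)Oc1ccc([CH:1]=[CH2:3])cc1`, the new double bond joins C1, which keeps the ring and one hydrogen, to the terminal methylene carbon C3.

In this class one molecule passes through the saddle point; level, geometries and harmonic frequencies: B3LYP-D3(BJ)/def2-SVP, gas phase; both barriers count from the reactant at its lowest located minimum.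

The energy that vibrations keep at absolute zero, the zero-point energy, differs between starting point and saddle point: that difference is added.

23.7 kcal/mol in electronic energy, 19.7 kcal/mol with zero-point energy: a correction of -4.0 kcal/mol.

66 reactions of the class are counted: their median correction is -4.0 kcal/mol, and four of five run from -4.3 kcal/mol to -3.6 kcal/mol.

What to try on a further reaction of the class: take off 4.0 kcal/mol, allow a margin of 0.4 kcal/mol; at least four cases in five stayed inside that.

23.7 kcal/mol less 4.0 kcal/mol leaves 19.7 kcal/mol; computed: 19.7 kcal/mol; the gap, 0.0 kcal/mol, lies inside the margin.

How often such an estimate holds was counted on some computed cases of the class; for further cases it may hold less often.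

B3LYP-D3(BJ)/def2-SVP puts this step's electronic barrier too low: on the same geometries ωB97M-V/def2-TZVP gives 34.8 kcal/mol.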